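Which bonds have to be made and which broken in `C[C:2](=[CH2:6])[N-:4][N+:3]#[C:5]c1ccc(F)cc1>>C[C:2]1=[N:4][N:3]=[C:5](c2ccc(F)cc2)[CH2:6]1`?

The step drawn here, read from left to right, is a 1,5-electrocyclisation of an N-vinyl nitrile imine.

The one new bond is C5-C6, and no pair of atoms bonded in the reactant is apart in the product. The reactant is an open chain of five heavy atoms. At one end stands C6, a methylene carbon doubly bonded to C2, and C2 also carries a methyl group. C2 is bonded to N4, which bears the formal negative charge, and N4 is bonded to N3, which bears the formal positive charge. N3 is triply bonded to C5, the other end of the chain, and C5 carries a para-fluorophenyl group.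

The product is a five-membered ring built from these same five atoms, with no formal charge on any of them. C5-C6 closes the ring, and C6 lies between C2 and C5 as a methylene carbon. C5 has N3 and the aryl ring as partners in the reactant, and C6 as a third partner in the product. C2-C6 drops to a single bond, and N4-C2 rises to a double bond. C5-N3, triple in the reactant, is double in the product.

The energies are electronic, in the gas phase; reaction energies are differences between the reactant and the product, each at its lowest located minimum; only the level of the energy changes: the geometries are those of B3LYP-D3(BJ)/def2-SVP.

For this step the calculation gives a reaction energy of -41.1 kcal/mol at B3LYP-D3(BJ)/def2-SVP and of -52.3 kcal/mol at ωB97M-V/def2-TZVP: the reaction energy shifts by -11.2 kcal/mol.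

Among the 133 steps counted for this class, the median shift is -11.2 kcal/mol and eight of ten fall between -12.4 kcal/mol and -10.3 kcal/mol; this step, one of those counted, lies inside that span.

With a further step of this class in hand, the reaction energy at ωB97M-V/def2-TZVP is estimated as the one at B3LYP-D3(BJ)/def2-SVP less 11.2 kcal/mol, give or take 1.2 kcal/mol, as far as that span reaches from the median; that margin is on the change of level alone.

On this step -41.1 kcal/mol less 11.2 kcal/mol gives -52.3 kcal/mol, which is the value computed at ωB97M-V/def2-TZVP to the tenth.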